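`CCOC(=O)/[CH:5]=[CH:1]/[CH2:2][CH2:9]/[CH:4]=[CH:7]/C`

Two bonds carry this step. C7-C5 forms and C9-C2 breaks. Around them the double bonds change places. C4-C9 rises to a double bond and C2-C1 rises to a double bond, while C7-C4 drops to a single bond and C1-C5 drops to a single bond. The starting material is `CCOC(=O)/[CH:5]=[CH:1]/[CH2:2][CH2:9]/[CH:4]=[CH:7]/C`, an open chain in which C5 stands next to the ester group and C7 bears a methyl group. The product is `CCOC(=O)[C@H:5]([C@@H:7](C)[CH:4]=[CH2:9])[CH:1]=[CH2:2]`, where C5 and C7 are joined and each of them bears a vinyl group.

At the saddle point the reacting atoms form a ring of six atoms, and its shape is a chair, with the ester carbonyl group s-cis to the reacting C1-C5 double bond. That saddle point and the minima on both sides were optimised at B3LYP-D3(BJ)/def2-SVP in the gas phase. Every other level named below is a single point on those structures.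

What does a synthetic chemist want to learn from such a result? How high is the barrier, and how much does the answer depend on the level chosen to evaluate it? What does the dispersion term contribute? One convention comes ahead of any value: energies are given in electronic energy at B3LYP-D3(BJ)/def2-SVP in the gas phase, unless something else is named, and a barrier is counted from the reactant at its lowest located minimum.

The shifts are told before the barriers. Going through the levels by name, in electronic energy in the gas phase, the change from B3LYP-D3(BJ)/def2-SVP to B3LYP/6-31G(d)//B3LYP-D3(BJ)/def2-SVP raises the barrier, counted from the reactant at its lowest located minimum, by 5.7 kcal/mol. For the next one, in electronic energy in the gas phase, the change from B3LYP-D3(BJ)/def2-SVP to PBE0-D3(BJ)/def2-TZVP//B3LYP-D3(BJ)/def2-SVP raises the barrier, counted from the reactant at its lowest located minimum, by 2.6 kcal/mol. The dispersion term has a value of its own: at B3LYP-D3(BJ)/def2-SVP, in electronic energy, the D3(BJ) dispersion term lowers the barrier, counted from the reactant at its lowest located minimum, by 6.0 kcal/mol.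

Now the barriers themselves. The geometry's own level gives a 32.2 kcal/mol barrier in electronic energy above the reactant at its lowest located minimum at B3LYP-D3(BJ)/def2-SVP in the gas phase. The first single point yields a 37.9 kcal/mol barrier in electronic energy above the reactant at its lowest located minimum at B3LYP/6-31G(d)//B3LYP-D3(BJ)/def2-SVP in the gas phase. With the other basis set, the calculation finds a 38.1 kcal/mol barrier in electronic energy above the reactant at its lowest located minimum at B3LYP/def2-SVP//B3LYP-D3(BJ)/def2-SVP in the gas phase. The remaining level returns a 34.7 kcal/mol barrier in electronic energy above the reactant at its lowest located minimum at PBE0-D3(BJ)/def2-TZVP//B3LYP-D3(BJ)/def2-SVP in the gas phase.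

How do the two sides of the reaction compare in energy? The geometry's own level gives a 6.7 kcal/mol reaction energy in electronic energy between the separate, relaxed molecules of the two sides at B3LYP-D3(BJ)/def2-SVP in the gas phase. Next comes a 10.5 kcal/mol reaction energy in electronic energy between the separate, relaxed molecules of the two sides at B3LYP/6-31G(d)//B3LYP-D3(BJ)/def2-SVP in the gas phase. Then there is a 10.0 kcal/mol reaction energy in electronic energy between the separate, relaxed molecules of the two sides at B3LYP/def2-SVP//B3LYP-D3(BJ)/def2-SVP in the gas phase. The list closes with a 7.0 kcal/mol reaction energy in electronic energy between the separate, relaxed molecules of the two sides at PBE0-D3(BJ)/def2-TZVP//B3LYP-D3(BJ)/def2-SVP in the gas phase.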